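Groups at the reacting atoms, read straight off the drawing: `C[N-:7][N+:6]#[C:9]C(F)(F)F.COC(=O)O[CH:2]=[CH2:3]>>COC(=O)O[C@@H:2]1[N:7](C)[N:6]=[C:9](C(F)(F)F)[CH2:3]1`. In the nitrile imine, `C[N-:7][N+:6]#[C:9]C(F)(F)F`, a methyl group sits on N7 and a trifluoromethyl group sits on C9, while N6, between them, carries no substituent at all. N7 has the formal negative charge and N6 the formal positive charge, and N6 is joined to C9 by a triple bond. The alkene, `COC(=O)O[CH:2]=[CH2:3]`, has a methyl carbonate group attached through oxygen to C2. So C2 bears that oxygen and one hydrogen, and C3 is a methylene end with two hydrogens. C2 and C3 are joined by a double bond, which leaves one alkene carbon with a substituent and the other with none.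

As drawn, from left to right, this step is a 1,3-dipolar cycloaddition of a nitrile imine to an alkene.

Now the atoms, followed across the arrow. Two new bonds form, C9-C3 and N7-C2. That puts the methylene carbon C3 on the carbon carrying the trifluoromethyl group. C2, with its carbonate oxygen, lands on the nitrogen carrying the methyl group. C3-C2 drops to a single bond. C9-N6 goes from the triple bond of the drawing to a double bond.

No bond is drawn as broken here: every atom of both molecules is still there in the product, `COC(=O)O[C@@H:2]1[N:7](C)[N:6]=[C:9](C(F)(F)F)[CH2:3]1`. Reading that product atom by atom, N7 keeps its methyl group and is now bonded to N6 and C2. N6 is doubly bonded to C9, and C9 keeps its trifluoromethyl group and is now bonded to C3 as well. C3 is a methylene linking C9 and C2, and C2 keeps its carbonate oxygen and its hydrogen. The ring of the product closes through C2, N7, N6, C9 and C3. N7 and N6 carry no formal charge in the product, and C2 is a stereocentre, drawn with one configuration. The methyl carbonate group and the trifluoromethyl group stay outside the ring as substituents, on C2 and C9. At the saddle point the reacting atoms form a ring of five atoms.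

A bond's progress is the share made of its change in Wiberg bond order from end to end of the path; the energies, electronic, in the gas phase, at B3LYP-D3(BJ)/def2-SVP, count from the complex of the two partners. This step's barrier is 5.9 kcal/mol and its reaction energy -68.4 kcal/mol. The saddle point has C9-C3 at 2.30 Å (bond order 0.24) and N7-C2 at 2.54 Å (bond order 0.16). At the saddle point the two forming bonds have come 19% of their way on the mean; its class, 273 steps computed alike, has a median of 23%, with eight of ten from 19% to 26%: this step lies at the lower edge of that span, within a point of its end. Halved at the median of their reaction energies, -56.0 kcal/mol, these steps show a median of 22% at the saddle points of the more downhill half and of 25% in the other half: in this class the bonds have come less far at the saddle points of the more downhill steps; this step is of the more downhill half. From class to class: of the 87 classes computed alike, the third whose median reaction energies are the most downhill (-107.9 kcal/mol to -31.5 kcal/mol) has its classes' saddle points at a median of 27%, the middle third 39%, the third at the uphill end (-9.5 kcal/mol to +39.7 kcal/mol) 51%; this step's class, at -56.0 kcal/mol, is of the first third; for related steps textbooks know this direction, the more downhill the earlier the saddle point, as the Hammond postulate. Within 4 points of the median of this step's class: there lie eight of ten or more of its steps, and so much a next step of the class has to allow for; less far the more downhill that next step is.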